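Begin at the reactant end of the path, before any bond has started to change. What do you have in front of you? You have a chain of four carbons with a diazo group at its end, and the whole step, labels included, runs `C[CH2:6][C:4](=O)[CH:8]=[N+:7]=[N-:5]>>C[CH2:6][CH:8]=[C:4]=O.[N:7]#[N:5]`.

As drawn, from left to right, this step is a Wolff rearrangement.

Now take the reactant atom by atom, from the left. C6 carries a methyl group and two hydrogens, and these atoms make up the ethyl group of the molecule. C6 is bonded to C4, the carbonyl carbon, which holds the oxygen and bears no hydrogen. On its other side C4 is bonded to C8. What sits on C8? You find one hydrogen and the diazo group, attached through N7. N7 bears the formal positive charge, and N5, at the end of the chain, bears the formal negative charge. Both C8-N7 and N7-N5 are drawn as double bonds. The structure as drawn holds no ring, and neither do the products.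

Which bonds must change on the way to the right-hand side? Three bonds form or break. C6-C8 forms, and with it the ethyl group stands on C8. C6-C4 breaks in the same step. C8-N7 breaks as well, and N7 and N5 leave as dinitrogen, `[N:7]#[N:5]`, in which N7-N5 is drawn as a triple bond.

What remains once the nitrogen has gone? You are left with the ketene `C[CH2:6][CH:8]=[C:4]=O`. C4-C8 rises to a double bond, so C4 now has two double bonds, one to the oxygen and one to C8. C8 carries its one hydrogen and the ethyl group. And the bonds to hydrogen? None of them changes: the methyl group keeps its three hydrogens, C6 its two and C8 its one. The carbonyl oxygen also stays on C4 from one end of the step to the other.

Energies are electronic, at B3LYP-D3(BJ)/def2-SVP in the gas phase, counted from the minimum at the reactant end of the path; how far a bond has come means the share made of its change in Wiberg bond order between the path's two ends. 44.5 kcal/mol is the barrier, -22.6 kcal/mol the reaction energy. The saddle point has C6-C8 at 2.23 Å (bond order 0.18), C6-C4 at 1.60 Å (bond order 0.80) and C8-N7 at 2.18 Å (bond order 0.22). The 90 steps of its class, computed alike, have a median of 40% for how far the three forming and breaking bonds have come at the saddle point, and eight of ten lie between 39% and 41%; here it is 40% on the mean: this step lies at that median. Cut in two at their median reaction energy, -23.2 kcal/mol, these steps part so: the more downhill half has its saddle points at a median of 40%, the other half at 40%: in this class the two halves do not part clearly; this step is of the less downhill half. Three classes computed alike, in the order of their median reaction energies, each with that median and with the median of how far the bonds have come at its saddle points: a loss of carbon dioxide from a dioxazolone to an isocyanate (the Lossen type), 65 steps: -46.0 kcal/mol, 45%; this step's class, 90 steps: -23.2 kcal/mol, 40%; an ester pyrolysis (syn elimination of an acid from a carboxylic or carbonic ester), 54 steps: +9.6 kcal/mol, 53%. B3LYP-D3(BJ)/def2-SVP puts this step's barrier too high: on the same geometries ωB97M-V/def2-TZVP gives 34.1 kcal/mol. For steps of this kind ωB97M-V/def2-TZVP puts the reaction energy about 10 kcal/mol lower than B3LYP-D3(BJ)/def2-SVP does, which would make it about -33 kcal/mol for this step. At ωB97M-V/def2-TZVP the median reaction energy for this step's class would be about -33 kcal/mol in place of -23.2 kcal/mol.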